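Let us look at what is drawn on the board. In `Br[C:7]([CH:4]=[CH2:8])=[CH2:9]` the bromine stands on C7, which is bonded to the methylene end C9 and to C4, and C4 carries the other methylene end, C8. In `C/[N:2]=[CH:1]/C1OCCO1` the nitrogen N2 bears a methyl group and the carbon C1 bears a dioxolane ring, joined through the carbon between its two oxygens. So C8 and C9 are the two ends of the diene, C1 and N2 are the two ends of the imine, and two new bonds must join them.

There are two ways to do that. One pairing, which we call meta, forms C9-C1 and C8-N2, as in `Br[C:7]([CH:4]=[CH2:8])=[CH2:9].C/[N:2]=[CH:1]/C1OCCO1>>C[N:2]1[CH2:8][CH:4]=[C:7](Br)[CH2:9][C@H:1]1C1OCCO1`. Here C1 ends up bonded to the C9 that stands next to the bromine-bearing C7. The other pairing, which we call para, forms C8-C1 and C9-N2, as in `Br[C:7]([CH:4]=[CH2:8])=[CH2:9].C/[N:2]=[CH:1]/C1OCCO1>>C[N:2]1[CH2:9][C:7](Br)=[CH:4][CH2:8][C@H:1]1C1OCCO1`. Each pairing comes in an endo and an exo form with the same bonds, which gives four paths, and in each of them the reacting atoms form a ring of six atoms at the transition state. On the way to the products, C1-N2, C4-C8 and C7-C9 drop to single bonds and C7-C4 rises to a double bond.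

What would one expect from these structures alone? The forecaster reasoned that N2 would be the nucleophilic end of the imine. It reasoned that the bromine would make C9 the electrophilic end of the diene, which is probably mistaken, since bromine as a weak π donor tends to make C9 the more nucleophilic end. On that premise, the forecaster expected that the para pairing would match these ends and keep the dioxolanyl group on C1 away from the bromine. The forecaster expected that the meta pairing would place C1 and its acetal group beside the bromine with, on the same premise, a poorer match of polarity. The forecaster judged that exo would lie below endo within each pairing. It reasoned that the endo geometry would bring the dioxolanyl group close to the diene hydrogens. The forecaster expected that the barriers would rise from exo para through endo para and exo meta to endo meta.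

As for energies, the level is ωB97M-V/def2-TZVP//B3LYP-D3(BJ)/def2-SVP in the gas phase, the energies are given in electronic energy and a barrier is counted from the separated molecules, unless something else is named. On the sequence of the four paths, the blind forecast that the barriers would rise in the order the exo para path, the endo para path, the exo meta path and the endo meta path does not hold: in rising order of the barrier in electronic energy above the separated molecules at ωB97M-V/def2-TZVP//B3LYP-D3(BJ)/def2-SVP in the gas phase: the exo meta path, 20.0 kcal/mol, and the exo para path, 20.4 kcal/mol, about the same; the endo meta path, 24.6 kcal/mol, and the endo para path, 25.0 kcal/mol, about the same.

Now the pair of exo paths. The barrier in electronic energy above the separated molecules at ωB97M-V/def2-TZVP//B3LYP-D3(BJ)/def2-SVP in the gas phase of the exo para path and that of the exo meta path lie 0.4 kcal/mol apart, which counts as about the same. The exo meta path and the exo para path lie too close to name a winner. Within the meta pairing, the barrier in electronic energy above the separated molecules at ωB97M-V/def2-TZVP//B3LYP-D3(BJ)/def2-SVP in the gas phase of the exo meta path lies 4.6 kcal/mol below that of the endo meta path.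

What do the four transition states look like? For the meta pairing we find C9-C1 at 2.16 Å and C8-N2 at 2.13 Å at the transition state of the endo meta path, and beside it C9-C1 at 2.31 Å and C8-N2 at 2.03 Å at the transition state of the exo meta path. For the para pairing we find C8-C1 at 2.16 Å and C9-N2 at 2.14 Å at the transition state of the endo para path, and beside it C8-C1 at 2.31 Å and C9-N2 at 2.02 Å at the transition state of the exo para path.

We also need a measure of progress, and by bond order is meant the Wiberg bond order in the IAO basis, at B3LYP-D3(BJ)/def2-SVP. On the meta side, the two forming bonds have made 39% of their change in bond order on average at the transition state of the endo meta path, and the two forming bonds have made 37% of their change in bond order on average at the transition state of the exo meta path. On the para side, the two forming bonds have made 39% of their change in bond order on average at the transition state of the endo para path, and the two forming bonds have made 38% of their change in bond order on average at the transition state of the exo para path. The transition state is early in all four paths.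

Next, the two forming bonds of each endo path. At the transition state of the endo meta path, C9-C1 and C8-N2 are about equally far along, and C8-C1 and C9-N2 are about equally far along at the transition state of the endo para path. Set side by side, in rising order of the synchronicity at the transition state: the exo meta path, 0.86, and the exo para path, 0.86, about the same; the endo meta path, 0.97, and the endo para path, 0.98, about the same.

A second set of barriers comes from the calculation that supplied the geometries. The exo meta path has a barrier of 11.6 kcal/mol in electronic energy above the separated molecules at B3LYP-D3(BJ)/def2-SVP in the gas phase on the exo meta path. The exo para path shows a barrier of 12.1 kcal/mol in electronic energy above the separated molecules at B3LYP-D3(BJ)/def2-SVP in the gas phase on the exo para path. The endo meta path has a barrier of 16.8 kcal/mol in electronic energy above the separated molecules at B3LYP-D3(BJ)/def2-SVP in the gas phase on the endo meta path. The endo para path comes to a barrier of 17.1 kcal/mol in electronic energy above the separated molecules at B3LYP-D3(BJ)/def2-SVP in the gas phase on the endo para path.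

Last, the two sides of the reaction. In rising order of the reaction energy in electronic energy between the separate, relaxed molecules of the two sides at ωB97M-V/def2-TZVP//B3LYP-D3(BJ)/def2-SVP in the gas phase: the endo meta path, -37.3 kcal/mol, and the exo meta path, -37.3 kcal/mol, and the endo para path, -37.2 kcal/mol, and the exo para path, -37.2 kcal/mol, about the same.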